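What sits on the reacting atoms? The chloro member is drawn as `Cl[c:5]1o[cH:3][cH:9][cH:7]1.FC(F)C[CH:4]=[O:8]>>FC(F)C[C@H:4]1[C@H:3]2O[C@:5](Cl)([CH:7]=[CH:9]2)[O:8]1`. Chlorine sits on C5 of the furan ring, next to the ring oxygen, and C3 at the other end of the ring carries hydrogen. The ethyl member is `CC[c:5]1o[cH:3][cH:9][cH:7]1.FC(F)C[CH:4]=[O:8]>>CC[C@:5]12O[C@H:3]([CH:9]=[CH:7]1)[C@@H:4](CC(F)F)[O:8]2`, the same reaction with an ethyl group on C5 in place of chlorine. The aldehyde `[O:8]=[CH:4]CC(F)F` is the same in both, with C4 as its carbonyl carbon and O8 as its oxygen. Two bonds form: C3-C4 and C5-O8. The varied group stands on C5, an atom that gains a bond, and in the product C5 carries two oxygens and the group.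

What would this change do? The forecaster expected positive character to build at C5 in the transition state. An ethyl group there should feed that centre and should raise the energy of the furan's filled orbital. A chlorine atom would give back some density through its lone pair, yet its inductive pull should work against that centre and should lower the same orbital. On balance the forecaster judged that chlorine should retard the reaction relative to ethyl. The forecaster concluded that the ethyl member would have the lower barrier, and it guessed a size for the gap.

What follows is electronic energy at ωB97M-V/def2-TZVP on geometries from B3LYP-D3(BJ)/def2-SVP in the gas phase, with each barrier counted from the separated molecules, wherever nothing else is named. On the direction of the effect, the blind forecast that the ethyl member would have the lower barrier holds: the barrier in electronic energy above the separated molecules at ωB97M-V/def2-TZVP//B3LYP-D3(BJ)/def2-SVP in the gas phase for the chloro member, 21.9 kcal/mol, is higher than that for the ethyl member, 19.4 kcal/mol. The blind forecast of 2.5 kcal/mol for the gap by which the ethyl member would lie below the other, both barriers taken in electronic energy above the separated molecules at ωB97M-V/def2-TZVP//B3LYP-D3(BJ)/def2-SVP in the gas phase, came out exactly right, which counts as a hit. In the calculation, the barrier in electronic energy above the separated molecules at ωB97M-V/def2-TZVP//B3LYP-D3(BJ)/def2-SVP in the gas phase of the chloro member lies 2.5 kcal/mol above that of the ethyl member.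

What do the two transition states look like? By bond order is meant the Wiberg bond order in the IAO basis, by charge the IAO charge, at B3LYP-D3(BJ)/def2-SVP. The place to start is C5, the atom that carries the group: the charge on C5 at the transition state of the chloro member, 0.26 e, is more negative than that at the transition state of the ethyl member, 0.32 e.

How do the two forming bonds stand in each member? At the transition state of the chloro member, C5-O8 is less advanced than C3-C4, and C3-C4 is further along than C5-O8 at the transition state of the ethyl member. The transition state is central in both members. The two members are about the same in the mean share of their change in bond order that the two forming bonds have made, the charge on C3, the charge on C4, the charge on O8 and the synchronicity, all at the transition state.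

Where does each step end? The chloro member ends in `FC(F)C[C@@H]1O[C@@]2(Cl)C=C[C@@H]1O2`, with a reaction energy for the chloro member of -3.0 kcal/mol in electronic energy between the separate, relaxed molecules of the two sides at ωB97M-V/def2-TZVP//B3LYP-D3(BJ)/def2-SVP in the gas phase. The ethyl member ends in `CC[C@@]12C=C[C@@H](O1)[C@@H](CC(F)F)O2`, with a reaction energy for the ethyl member of -4.0 kcal/mol in electronic energy between the separate, relaxed molecules of the two sides at ωB97M-V/def2-TZVP//B3LYP-D3(BJ)/def2-SVP in the gas phase.

Finally, the barrier in electronic energy above the separated molecules at B3LYP-D3(BJ)/def2-SVP in the gas phase for the ethyl member, 18.0 kcal/mol, is lower than that for the chloro member, 20.3 kcal/mol.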